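In the alkyne `Fc1cccc([C:2]#[CH:9])c1`, C2 carries a meta-fluorophenyl ring and C9 carries the terminal hydrogen. In the sulfenic acid `C[S:5][OH:6]`, S5 carries a methyl group and O6, and O6 carries H6. The reaction as drawn is `Fc1cccc([C:2]#[CH:9])c1.C[S:5][OH:6]>>C[S@:5](/[CH:9]=[CH:2]/c1cccc(F)c1)=[O:6]`. As drawn, from left to right, this step is a syn addition of a sulfenic acid to an alkyne over five centres, giving the vinyl sulfoxide. H6 passes from O6 to C2, the alkyne carbon that carries the ring: the O6-H6 bond breaks and the C2-H6 bond forms. S5 attaches to the terminal carbon through the new C9-S5 bond. C2-C9, a triple bond in the alkyne, is a double bond in the product, where C2 bears the ring and the former H6, and C9 bears S5 and a hydrogen. S5 now bears the methyl group, C9 and O6, with the sulfur-oxygen bond, single in the acid, drawn double. Across C2-C9, S5 and the ring stand trans, and S5 is drawn as a stereocentre. Electronic energies in the gas phase, barriers from the separated molecules; both levels on geometries from B3LYP-D3(BJ)/def2-SVP. -0.7 kcal/mol: by so much this step's barrier moves from M06-2X/def2-TZVP, 15.4 kcal/mol, to ωB97M-V/def2-TZVP, 14.7 kcal/mol. The moves of 338 steps computed alike in its class have the median -0.6 kcal/mol; eight of ten of those steps lie between -1.1 kcal/mol and -0.3 kcal/mol: this step lies inside that span. On a next step computed alike the M06-2X/def2-TZVP barrier and the class's median together estimate the barrier that ωB97M-V/def2-TZVP would give, allowance 0.5 kcal/mol: among the steps counted the allowance covered eight of ten or more. Before anything is added, this step's two barriers stand 0.7 kcal/mol apart; adding the median gives 14.8 kcal/mol and leaves 0.1 kcal/mol: within the allowance. This step is one of the 338 steps counted.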